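Groups first, straight off `CC(=O)N(C)[C:5]1=[CH:1][C@@H:9](C)[S:7](=O)(=O)[CH2:6]1`: the ring alkene carbon C5 carries an amide nitrogen, and that nitrogen holds a methyl group and an acetyl group. Next to the sulfur, C9 carries a methyl group and one hydrogen, and C6 is a plain methylene. The labelled step: `CC(=O)N(C)[C:5]1=[CH:1][C@@H:9](C)[S:7](=O)(=O)[CH2:6]1>>CC(=O)N(C)[C:5](/[CH:1]=[CH:9]/C)=[CH2:6].O=[S:7]=O`. The step drawn here, read from left to right, is a cheletropic loss of sulfur dioxide from a 3-sulfolene to a diene.

The reactant is a five-membered ring of four carbons and one sulfur. Going round it: C5, C1, C9, S7, C6, and back to C5. The ring double bond is C5-C1, and C1 bears one hydrogen. S7 bears two oxygens and stands between C9 and C6. C9 is a stereocentre, drawn with one definite configuration.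

Two bonds break, C9-S7 and C6-S7, and both belong to S7, which leaves with its two oxygens as sulfur dioxide, `O=S=O`. No bond forms between atoms that were apart. The other three changes all lie in the carbon chain: C9-C1 rises to a double bond, C5-C6 rises to a double bond, and C1-C5 drops to a single bond. The amide group stands outside all of this: none of its bonds is among the changes.

New in `[CH2:6]=[C:5](/[CH:1]=[CH:9]/C)N(C)C(C)=O`: an open chain of four carbons with two double bonds. C5-C6 ends in a methylene, with the amide nitrogen on C5. C1-C9 is drawn trans, with C5 on C1 and the methyl group on C9, and the stereocentre at C9 is gone.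

Counted from the reactant at its lowest located minimum: electronic energies, gas phase, geometries from B3LYP-D3(BJ)/def2-SVP throughout. The barrier of this step: 19.2 kcal/mol at B3LYP-D3(BJ)/def2-SVP; 32.6 kcal/mol at ωB97M-V/def2-TZVP; the move, +13.4 kcal/mol. Of its class 477 steps are computed alike: for them that move has a median of +14.2 kcal/mol, and eight of ten lie between +13.2 kcal/mol and +15.4 kcal/mol: this step lies inside that span. For a next step of this class computed alike: add the class's median to the barrier at B3LYP-D3(BJ)/def2-SVP and allow for 1.2 kcal/mol: so near the sum came to the barrier at ωB97M-V/def2-TZVP in eight of ten or more of these steps. Held against this step: the sum, 33.4 kcal/mol, lies 0.8 kcal/mol from the barrier at ωB97M-V/def2-TZVP, 32.6 kcal/mol: inside the allowance.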